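In `C[C:3]1=[C:1](c2ccccc2Cl)[C@H:8]2CC[C@@H:6]1[C:5]2=[O:2]>>C[C:3]1=[CH:6]CC[CH:8]=[C:1]1c1ccccc1Cl.[C-:5]#[O+:2]`, what happens to the bonds C8-C5, C6-C5, C8-C1, C3-C6, C5-O2 and C1-C3, and what barrier belongs to the step?

The step drawn here, read from left to right, is a cheletropic loss of carbon monoxide from a cyclic ketone to a diene.

C8-C5 and C6-C5 are the two bonds that have to break, and no new link between atoms has to be made; the other four bonds stay in place and change their order. The reactant is a bridged bicyclic ketone. C5 is the carbonyl carbon, double-bonded to O2, and it forms a one-atom bridge between the bridgehead carbons C8 and C6. Each bridgehead carbon bears one hydrogen. The two are also linked by a chain of two methylene carbons and by the alkene carbons C1 and C3, with C8 bonded to C1 and C6 bonded to C3. C1 carries an ortho-chlorophenyl group and C3 a methyl group. A six-membered ring runs through C1, C3, C6, the two methylene carbons and C8.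

Two molecules come out of this one. C5-O2 rises to the triple bond of carbon monoxide, drawn with a formal negative charge on C5 and a formal positive charge on O2. In the six-membered ring, C8-C1 rises to a double bond, C3-C6 rises to a double bond, and C1-C3 drops to a single bond. That ring is now a cyclohexadiene, in which C6 and C8 are alkene carbons bearing one hydrogen each, while C1 bears the aryl group and C3 the methyl group.

Geometries from B3LYP-D3(BJ)/def2-SVP; on them electronic energies in the gas phase, barriers from the reactant at its lowest located minimum. This step's barrier reads 36.8 kcal/mol at B3LYP/def2-SVP and 36.0 kcal/mol at B3LYP-D3(BJ)/def2-SVP, a move by -0.8 kcal/mol. Of its class 378 steps are computed alike: for them that move has a median of -1.1 kcal/mol, and eight of ten lie between -1.8 kcal/mol and -0.6 kcal/mol: this step lies inside that span. In eight of ten or more of these steps the class's median, added to the barrier at B3LYP/def2-SVP, gave the barrier at B3LYP-D3(BJ)/def2-SVP to within 0.7 kcal/mol: on a next step of the class computed alike allow for that much. For this step too the sum came within the allowance: 35.7 kcal/mol, 0.3 kcal/mol from its barrier at B3LYP-D3(BJ)/def2-SVP.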